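`Clc1ccc([N:9]=[N+:7]=[N-:8])cc1.CN(C)[CH:5]=[CH2:2]`

Two bonds have to be made here, N9-C5 and N8-C2, and the reaction as drawn is `Clc1ccc([N:9]=[N+:7]=[N-:8])cc1.CN(C)[CH:5]=[CH2:2]>>CN(C)[C@H:5]1[N:9](c2ccc(Cl)cc2)[N:7]=[N:8][CH2:2]1`. As drawn, from left to right, this step is a 1,3-dipolar cycloaddition of an azide to an alkene.

The three azide nitrogens form a chain, N9, N7, N8. N9 is the one that carries the aryl ring with its chlorine, and N8 stands at the open end of the chain. The alkene has two carbons: C5 bears the dimethylamino group, and C2 is the methylene end. Joining N9 to C5 and N8 to C2 links the two fragments at both ends, so a ring closes, and as drawn it has five atoms: C5, N9, N7, N8 and C2. The aryl ring stays on N9 and the dimethylamino group stays on C5, which places these two groups on neighbouring ring atoms. Among the old bonds, C5-C2 drops to a single bond, and N9-N7 drops to a single bond. N8-N7 is drawn double on both sides of the arrow.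

The numbers need a convention. Throughout, energies are given in electronic energy at B3LYP-D3(BJ)/def2-SVP in the gas phase and a barrier is counted from the complex of the two partners, unless something else is named. For the bonds, charges are IAO charges and bond orders are Wiberg bond orders in the IAO basis.

The atoms to watch are N9 and C5 on one side, N8 and C2 on the other. Once 1% of the stretch of the path in which the bonds change lies behind, the electronic energy at B3LYP-D3(BJ)/def2-SVP in the gas phase has come to 9.3 kcal/mol above the complex of the two partners; N9-C5 measures 2.75 Å (bond order 0.03), N8-C2 measures 2.59 Å (0.07).

Where along that stretch does the transition state lie? The transition state lies at 31% of the stretch of the path in which the bonds change.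

How high does it stand? In the calculation it carries a barrier of 15.4 kcal/mol at B3LYP-D3(BJ)/def2-SVP in the gas phase, in electronic energy, above the complex of the two partners. A second calculation gives a barrier of 19.9 kcal/mol at ωB97M-V/def2-TZVP//B3LYP-D3(BJ)/def2-SVP in the gas phase, in electronic energy, above the complex of the two partners.

How far have the two forming bonds come at that saddle point? The two forming bonds have made 33% of their change in bond order at the transition state, on average: by that measure (under 40% early, over 60% late) it is early; where it lies on the way, in per cent of the stretch, is another measure.

Which of the two stands further along there? At the transition state, N9-C5 is less advanced than N8-C2.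

Do N9-C5 and N8-C2 change together along the whole path, or one after the other? Along the path N9-C5 lags behind N8-C2. N8-C2 reaches half of its change at 32% of the stretch of the path in which the bonds change, and N9-C5 reaches half of its change at 70% of that stretch. The path runs in one stage.

Now back to N9 with C5 and N8 with C2, the two pairs of atoms that the ring needs. Once 100% of the stretch of the path in which the bonds change lies behind, the electronic energy at B3LYP-D3(BJ)/def2-SVP in the gas phase has come to 6.5 kcal/mol below the complex of the two partners; N9-C5 measures 1.61 Å (bond order 0.82), N8-C2 measures 1.47 Å (0.99). The point at 100% of that stretch is not the path's end: its energy stands 9.2 kcal/mol above the minimum at the product end of the path. For the step as drawn, the calculation gives a -15.7 kcal/mol reaction energy at B3LYP-D3(BJ)/def2-SVP in the gas phase, in electronic energy, between the minima at the two ends of the path.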